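The bonds to be made in `Cl[C:1]#[N+:6][O-:4].CCN(C)[C:2]#[N:9]>>CCN(C)[c:2]1[o:4][n:6][c:1](Cl)[n:9]1` are C1-N9 and O4-C2, and no bond drawn in either reactant is lost outright. The step drawn here, read from left to right, is a 1,3-dipolar cycloaddition of a nitrile oxide to a nitrile.

The nitrile oxide is a chain of three labelled atoms, C1, N6 and O4, with a triple bond between C1 and N6 and a single bond between N6 and O4. N6 carries a formal positive charge and O4 a formal negative charge. C1 also bears a chlorine atom. The nitrile partner has its triple bond between C2 and N9. N9 is the terminal atom of that group and carries no substituent, while C2 bears an amino nitrogen, which in turn carries one ethyl and one methyl group. The chlorine atom and the amino group lie outside the list of bonds that change, and each remains on its carbon throughout the step.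

The labels fix which end meets which: the carbon end of the nitrile oxide, C1, bonds to the nitrogen end of the nitrile, N9, and the oxygen end, O4, bonds to the carbon end of the nitrile, C2. At the saddle point the reacting atoms C1, N6, O4, C2 and N9 form a ring of five atoms. C1-N6 drops to a double bond, and N9-C2 likewise drops to a double bond. The product holds a new five-membered ring, in which C1 bears the chlorine atom between N6 and N9, C2 bears the amino group between O4 and N9, and the formal charges on N6 and O4 are gone.

Barriers from the separated molecules, in electronic energy, in the gas phase, on geometries optimised at B3LYP-D3(BJ)/def2-SVP. Between B3LYP-D3(BJ)/def2-SVP and B3LYP-D3(BJ)/def2-TZVP this step's barrier moves by +2.4 kcal/mol: from 5.0 kcal/mol to 7.4 kcal/mol. Its class, 56 steps computed alike, has a median of +2.6 kcal/mol for that change, with eight of ten from +1.9 kcal/mol to +3.4 kcal/mol: this step lies inside that span. For a next step of this class computed alike: add the class's median to the barrier at B3LYP-D3(BJ)/def2-SVP and allow for 0.8 kcal/mol: in eight of ten or more of these steps the sum lay that near the barrier at B3LYP-D3(BJ)/def2-TZVP. On this step itself 5.0 kcal/mol with the median added gives 7.6 kcal/mol, 0.2 kcal/mol from the 7.4 kcal/mol at B3LYP-D3(BJ)/def2-TZVP: within that allowance; with nothing added the two barriers lie 2.4 kcal/mol apart; this step is one of the 56 steps counted.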